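The reaction as drawn, `CCC[C:5]1=[C:9](Cl)[C@@H:4]2CC[C@H:3]1[C:2]2=[O:8]>>CCC[C:5]1=[CH:3]CC[CH:4]=[C:9]1Cl.[C-:2]#[O+:8]`, has a propyl group on C5 and a chlorine atom on C9, and these two carbons share the ring double bond of the ketone. As drawn, from left to right, this step is a cheletropic loss of carbon monoxide from a cyclic ketone to a diene.

Beside that double bond stand C3 and C4, two bridgehead carbons that each bear one hydrogen: C3 is bonded to C5, and C4 is bonded to C9. C3 and C4 are the two stereocentres drawn in the ketone. Each is also bonded to the carbonyl carbon C2, whose remaining partner is O8, and a chain of two methylene groups links them as well. The ketone is bicyclic. Its six-membered ring holds the double bond and the two methylene groups, a single carbonyl carbon bridges that ring, and each of the two five-membered rings contains this carbonyl carbon. The two bridgeheads have different neighbours: C4 stands beside the chlorine-bearing carbon, C3 beside the propyl-bearing carbon.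

Two bonds break, C4-C2 and C3-C2, and C2 is then bonded to O8 alone. C2-O8, drawn double in the ketone, is drawn triple in carbon monoxide, with a formal negative charge on C2 and a formal positive charge on O8. In the six-membered ring, C4-C9 and C5-C3 each rise to a double bond, and C9-C5 drops to a single bond. The new diene carries chlorine on one inner carbon and propyl on the other, and its outer carbons, C3 and C4, each bear one hydrogen. The two methylene groups and the propyl chain stand outside every bond change as drawn.

Gas phase, electronic energies, barriers from the reactant at its lowest located minimum; the geometries come from B3LYP-D3(BJ)/def2-SVP. The barrier of this step: 35.4 kcal/mol at B3LYP-D3(BJ)/def2-SVP; 32.9 kcal/mol at B3LYP-D3(BJ)/def2-TZVP; the move, -2.5 kcal/mol. The class's own record, 378 steps computed alike: a median move of -3.5 kcal/mol, eight of ten from -4.0 kcal/mol to -2.7 kcal/mol: this step lies over the upper end of that span. What to allow for on a next step of this class computed alike: 0.8 kcal/mol around the barrier at B3LYP-D3(BJ)/def2-SVP with the class's median added, as in eight of ten or more of these steps. For this step the sum did not come within the allowance: 31.9 kcal/mol, 1.0 kcal/mol from its barrier at B3LYP-D3(BJ)/def2-TZVP.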